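What does this step do to its atoms, and what becomes of its barrier between two kinds of calculation?

Start with the groups on the reacting atoms, as the reaction is drawn: `CN(C)C(=O)[CH2:3][CH2:7][S@@:6](C)=[O:9]>>CN(C)C(=O)[CH:3]=[CH2:7].C[S:6][OH:9]`. The step drawn here, read from left to right, is a sulfoxide syn elimination.

Take the reactant from its left end. A nitrogen carrying two methyl groups is joined to a carbonyl carbon, and together they make up the dimethylamide group. That carbonyl carbon is bonded to C3, a methylene carbon, and one of the two hydrogens on C3 is named H3. C3 is bonded to C7, another methylene carbon, which has two hydrogens of its own and S6 as its remaining neighbour. S6 is the sulfur of the sulfoxide: it carries a methyl group and O9, and it is drawn with a defined configuration. The dimethylamide group thus stands on one reacting carbon and the sulfoxide sulfur on the other.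

Now read the bonds that must change. The hydrogen H3 starts on C3 and ends on O9: H3-C3 breaks and H3-O9 forms. C7-S6 breaks, and this separates the sulfur from the carbon chain. C3-C7 rises to a double bond, and S6-O9 drops to a single bond. One molecule stands on the left of the arrow and two stand on the right. One of the two is an acrylamide, in which C3 now bears a single hydrogen and C7 is a methylene end. The other is methanesulfenic acid, in which S6 bears the methyl group and O9, and O9 bears the former H3.

Gas phase, electronic energies, barriers from the reactant at its lowest located minimum; the geometries come from B3LYP-D3(BJ)/def2-SVP. From M06-2X/def2-TZVP to ωB97M-V/def2-TZVP this step's barrier goes from 26.7 kcal/mol to 28.3 kcal/mol: by +1.6 kcal/mol. Its class, 60 steps computed alike, has a median of +1.6 kcal/mol for that change, with eight of ten from +1.2 kcal/mol to +1.8 kcal/mol: this step lies inside that span. For a next step of this class computed alike: add the class's median to the barrier at M06-2X/def2-TZVP and allow for 0.4 kcal/mol: in eight of ten or more of these steps the sum lay that near the barrier at ωB97M-V/def2-TZVP. For this step too the sum came within the allowance: 28.3 kcal/mol, 0.0 kcal/mol from its barrier at ωB97M-V/def2-TZVP; taken as it is, the barrier at M06-2X/def2-TZVP misses that at ωB97M-V/def2-TZVP by 1.6 kcal/mol; this step is itself among the 60 steps counted.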